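Which bonds have to be made and broken in `COC(=O)Oc1cc[c:3](-[c:9]2[n:6][o:1][c:4](=O)[o:5]2)cc1>>COC(=O)Oc1cc[c:3]([N:6]=[C:9]=[O:5])cc1.O=[C:4]=[O:1]`, and how far does the barrier of this step depend on the kind of calculation?

C3-N6 has to form, while C3-C9, N6-O1 and C4-O5 have to break. The step drawn here, read from left to right, is a loss of carbon dioxide from a dioxazolone to an isocyanate (the Lossen type).

Let us take the reactant slowly, atom by atom. It consists of two rings joined by C3-C9. One is a benzene ring, and C3 is one of its carbons. The other is the dioxazolone, a five-membered ring made of C9, N6, O1, C4 and O5. Walking round that ring, C9 is bonded to N6, N6 to O1, O1 to C4, C4 to O5, and O5 back to C9. C4 also bears a carbonyl oxygen outside the ring, and C9 bears the benzene ring through C3.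

In the para position to C3, the benzene ring carries a methyl carbonate group, attached through an oxygen. None of its atoms bears a label, and it stands unchanged on both sides of the reaction.

Now the changes. C3 has C9 as its partner on the left and N6 on the right, and these two atoms are neighbours in the ring. The ring is cut at N6-O1 and at C4-O5, so it opens in two places and gives two fragments. One fragment holds N6, C9 and O5, and it stays on the benzene ring as the isocyanate group: C3 now bears N6, and C9-O5 rises to a double bond. The other fragment is carbon dioxide, where O1-C4 rises to a double bond and C4 keeps its carbonyl oxygen.

Counted from the reactant at its lowest located minimum: electronic energies, gas phase, geometries from B3LYP-D3(BJ)/def2-SVP throughout. At M06-2X/def2-TZVP this step's barrier is 50.2 kcal/mol, at ωB97M-V/def2-TZVP 45.4 kcal/mol: a move by -4.8 kcal/mol. The class's own record, 132 steps computed alike: a median move of -4.2 kcal/mol, eight of ten from -4.8 kcal/mol to -3.6 kcal/mol: this step lies at the lower edge of that span. What to allow for on a next step of this class computed alike: 0.6 kcal/mol around the barrier at M06-2X/def2-TZVP with the class's median added, as in eight of ten or more of these steps. On this step itself 50.2 kcal/mol with the median added gives 46.0 kcal/mol, 0.6 kcal/mol from the 45.4 kcal/mol at ωB97M-V/def2-TZVP: within that allowance.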